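As drawn, the azide `[N-:2]=[N+:3]=[N:6]c1ccc(Cl)cc1` carries its three nitrogens on a benzene ring, with N6 bonded to the ring carbon and a chlorine at the opposite ring position. N3 is the central nitrogen and bears the formal positive charge, while the terminal N2 bears the negative one. The partner `[CH:5]1=[CH:8]C1` is a ring of three carbons in which C5 and C8 share the double bond and each carries only a hydrogen; the remaining carbon is a methylene group. In the product `Clc1ccc([N:6]2[N:3]=[N:2][C@H:5]3C[C@H:8]32)cc1` two new bonds appear. N6-C8 forms and N2-C5 forms, C8-C5 and N3-N6 each drop to a single bond, and the new ring of five atoms shares the C8-C5 edge with the carbocycle.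

The forecaster reasoned that the dipolarophile decides the case. It thought that a double bond inside so small a ring would be raised in energy. Turning C5 and C8 tetrahedral was expected to release much of that energy, which should both ease the climb and deepen the drop relative to an ordinary alkene. The forecaster assumed that the approach would be unobstructed. The forecaster judged that conjugation with the aryl group would steady the azide somewhat, so that the barrier should not sink as far as the alkene alone might suggest. The chlorine was expected to count for little.

For the energies a convention is needed: the level is ωB97M-V/def2-TZVP//B3LYP-D3(BJ)/def2-SVP in the gas phase and the energies are given in electronic energy, unless something else is named; a barrier is counted from the separated molecules. With these settings the saddle point, where the reacting atoms form a ring of five atoms, stands for a 14.3 kcal/mol barrier in electronic energy above the separated molecules at ωB97M-V/def2-TZVP//B3LYP-D3(BJ)/def2-SVP in the gas phase. On the height of the climb, the blind forecast of 10.0 kcal/mol for the barrier in electronic energy above the separated molecules at ωB97M-V/def2-TZVP//B3LYP-D3(BJ)/def2-SVP in the gas phase was 4.3 kcal/mol too low. The calculation places the product side at a -56.8 kcal/mol reaction energy in electronic energy between the separate, relaxed molecules of the two sides at ωB97M-V/def2-TZVP//B3LYP-D3(BJ)/def2-SVP in the gas phase. The blind forecast of -58.0 kcal/mol for the reaction energy in electronic energy between the separate, relaxed molecules of the two sides at ωB97M-V/def2-TZVP//B3LYP-D3(BJ)/def2-SVP in the gas phase was 1.2 kcal/mol too low, which counts as a hit.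

The same saddle point can be counted from another starting point. Once the two partners have formed their complex, the calculation yields an 18.1 kcal/mol barrier in electronic energy above the complex of the two partners at ωB97M-V/def2-TZVP//B3LYP-D3(BJ)/def2-SVP in the gas phase.

The level of theory is the next setting to vary, with the geometries kept fixed: on the geometries optimised at B3LYP-D3(BJ)/def2-SVP, the saddle point's and those of the minima on both sides, the barrier in electronic energy above the separated molecules in the gas phase comes to 8.8 kcal/mol at B3LYP-D3(BJ)/def2-SVP, 16.5 kcal/mol at M06-2X/def2-TZVP, 8.8 kcal/mol at PBE0-D3(BJ)/def2-SVP, 13.7 kcal/mol at ωB97X-D/6-311+G(d,p) and 14.3 kcal/mol at ωB97M-V/def2-TZVP. Against the geometry's own level, set against B3LYP-D3(BJ)/def2-SVP, M06-2X/def2-TZVP//B3LYP-D3(BJ)/def2-SVP raises the barrier, counted from the separated molecules, by 7.7 kcal/mol, both in electronic energy in the gas phase. Likewise, set against B3LYP-D3(BJ)/def2-SVP, ωB97X-D/6-311+G(d,p)//B3LYP-D3(BJ)/def2-SVP raises the barrier, counted from the separated molecules, by 4.9 kcal/mol, both in electronic energy in the gas phase. For the remaining functional, set against B3LYP-D3(BJ)/def2-SVP, PBE0-D3(BJ)/def2-SVP//B3LYP-D3(BJ)/def2-SVP moves the barrier, counted from the separated molecules, by 0.0 kcal/mol, which counts as about the same, both in electronic energy in the gas phase.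

The medium comes at the end. For the polar solvent, going from the gas phase to the SMD (solvation model based on density) continuum model of acetonitrile at B3LYP-D3(BJ)/def2-SVP, in electronic energy, moves the barrier, counted from the separated molecules, by 0.0 kcal/mol, which counts as about the same. For the nonpolar one, going from the gas phase to the SMD (solvation model based on density) continuum model of toluene at B3LYP-D3(BJ)/def2-SVP, in electronic energy, moves the barrier, counted from the separated molecules, by 0.2 kcal/mol, which counts as about the same.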